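Take the drawing first, and ask what sits on each reacting atom: `CC(=O)N(C)[C:3]1=[CH:4][C@@H:7](C)[O:5][C:9](=O)[CH2:1]1>>CC(=O)N(C)[C:3](/[CH:4]=[CH:7]/C)=[CH2:1].O=[C:9]=[O:5]`. C3 carries a nitrogen, and that nitrogen bears a methyl group and an acetyl group. C4, next along the ring, carries one hydrogen and shares the ring's double bond with C3. C7 carries a methyl group and one hydrogen, and it is tied to O5. C9 is the carbonyl carbon of the ring, bound to O5 on one side and to the methylene carbon C1 on the other, with its own doubly bound oxygen outside the ring. C1 links C9 back to C3. The reactant holds a six-membered ring. On the right of the arrow, O5 and C9 stand in carbon dioxide, and C1, C3, C4 and C7 stand in a chain of four carbons with two double bonds, the nitrogen still on C3 and the methyl group still on C7.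

The step drawn here, read from left to right, is a retro-hetero-Diels-Alder loss of carbon dioxide from a 3,6-dihydro-2-pyranone to a diene.

What must change can also be read from the drawing. C1-C9 breaks and C7-O5 breaks. C1-C3 rises to a double bond. C4-C7 rises to a double bond. O5-C9 rises to a double bond. C3-C4 drops to a single bond. What the drawing cannot say is in what order this happens, at what cost, and along what shape of path.

From these structures the forecaster reasoned that the nitrogen on C3 would push its lone pair into the C3-C4 double bond. That push should help C4 to support positive character at C7 as C7-O5 stretches. The methyl group on C7 should support that character further. The carbonyl oxygen on C9 should take up the negative charge. C7-O5 was therefore expected to lengthen ahead of C1-C9. The path should then run in two stages, with carbon-oxygen cleavage and then a carboxylate-like fragment that would lose C1-C9 and flatten into carbon dioxide. The forecaster judged that the transition state would sit roughly midway and be central. The forecaster argued that the cost of breaking two ring bonds would fix the barrier, and that the nitrogen on C3 should lower it somewhat.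

Now the calculation has to answer, and the terms of the count have to be settled before any number. The level is B3LYP-D3(BJ)/def2-SVP in the gas phase and the energies are given in electronic energy, unless something else is named; a barrier is counted from the minimum at the reactant end of the path. Bond orders are Wiberg bond orders in the IAO basis.

The things to inspect are the lengths and bond orders of the two ring bonds that break, C1-C9 and C7-O5. 4% into the stretch of the path in which the bonds change, the electronic energy at B3LYP-D3(BJ)/def2-SVP in the gas phase stands at 11.9 kcal/mol above the minimum at the reactant end of the path; C1-C9 is 1.52 Å long (bond order 0.94), C7-O5 is 1.60 Å long (0.80).

Where along that stretch does the highest point of the path stand? The transition state lies at 49% of the stretch of the path in which the bonds change. What do the two ring bonds look like there? 49% into the stretch of the path in which the bonds change, the electronic energy at B3LYP-D3(BJ)/def2-SVP in the gas phase stands at 28.2 kcal/mol above the minimum at the reactant end of the path; C1-C9 is 1.66 Å long (bond order 0.74), C7-O5 is 2.25 Å long (0.23). At the transition state, C7-O5 is further along than C1-C9.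

Does that point sit in the middle of the changes, or toward one end? The blind forecast that the transition state would be central holds: judged by how far the bond changes have come, the transition state is central.

How high is it, then? The calculation gives a 28.2 kcal/mol barrier in electronic energy above the minimum at the reactant end of the path at B3LYP-D3(BJ)/def2-SVP in the gas phase. Beside it stands a 33.8 kcal/mol barrier in electronic energy above the minimum at the reactant end of the path at ωB97M-V/def2-TZVP//B3LYP-D3(BJ)/def2-SVP in the gas phase. On the height, the blind forecast of 36.0 kcal/mol for the barrier in electronic energy above the minimum at the reactant end of the path at B3LYP-D3(BJ)/def2-SVP in the gas phase came out 7.8 kcal/mol too high.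

Do the two bonds change together or one after the other? A fair test needs one yardstick for both: the place on the path where each bond passes the middle of its change. C7-O5 is half changed at 32% of the stretch of the path in which the bonds change. C1-C9 is half changed at 69% of that stretch. Concerning the sequence, the blind forecast that C7-O5 would change before C1-C9 along the path holds: along the path C7-O5 changes before C1-C9.

What of the shape of the path as a whole? The forecast that the path would run in two stages does not hold: the path has a single stage.

The same two ring bonds deserve one more look beyond the transition state. 75% into the stretch of the path in which the bonds change, the electronic energy at B3LYP-D3(BJ)/def2-SVP in the gas phase stands at 24.4 kcal/mol above the minimum at the reactant end of the path; C1-C9 is 1.97 Å long (bond order 0.38), C7-O5 is 2.50 Å long (0.06). The point at 75% of that stretch is not the path's end: its energy stands 25.5 kcal/mol above the minimum at the product end of the path. For the whole step the calculation gives a -1.1 kcal/mol reaction energy in electronic energy between the minima at the two ends of the path at B3LYP-D3(BJ)/def2-SVP in the gas phase.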